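Reading the drawn structures: `c1cc2[c:2](cc1)[CH2:4]ON=C2c1c(Cl)ccc(Cl)c1.c12c(cccc1)C([N:6]([O:5])C2=O)=O>>Clc1ccc(Cl)c(c1)C1c2cccc[c:2]2[CH:4]ON=1.c1ccc2C([N:6](C(c2c1)=O)[OH:5])=O`. C4 is a ring methylene carbon. It carries H4, the ring oxygen and C2, which belongs to the fused benzene ring. O5 is bonded to N6 in the phthalimide oxyl, and N6 sits between the two carbonyl groups. H4-O5 forms and C4-H4 breaks.

The drawing shows a hydrogen atom transfer to the phthalimide N-oxyl radical.

Now the forecaster's reasoning from these structures. The forecaster reasoned that C4 was activated twice by the benzylic position and by the ring oxygen. It reasoned that the new radical could delocalise into the fused benzene ring and that the carbon-hydrogen bond should be weak. The forecaster thought the oxyl electrophilic and expected some polar stabilisation as charge shifted toward O5. Moving a hydrogen between heavy atoms should carry an intrinsic cost, and the oxygen-hydrogen bond formed should be only moderately strong. The barrier should count from a stacked pair of partners that gave up some contact at the saddle point.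

For the geometry, the forecaster expected a mildly exothermic transfer and a slightly early transition state. The forecaster reasoned that carbon-hydrogen bonds ran naturally longer than oxygen-hydrogen bonds. It expected C4-H4 to be stretched past H4-O5 at the saddle.

For reference, the optimised structures have a C4-H4 separation of 1.09 Å at the path's start and H4-O5 measuring 0.97 Å at the product end of the path. The bonds to H4 come out with lengths of 1.27 Å for H4-O5 and 1.29 Å for C4-H4 at the saddle point. The guess of 1.22 Å for H4-O5 was 0.05 Å too short. The forecast of 1.28 Å for C4-H4 ended up 0.01 Å too short.

What about the bonds next to the reacting atoms? The ring bond at C4 gives C4-C2 at 1.49 Å in the path's first minimum, C4-C2 measuring 1.46 Å in the transition state and C4-C2 measuring 1.38 Å at the product end of the path. The N6-O5 bond of the oxyl gives N6-O5 measuring 1.25 Å at the start of the path, N6-O5 measuring 1.32 Å at the transition state and N6-O5 measuring 1.36 Å at the path's product end.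

Now the energies. The measure is gas-phase electronic energy, from the partners' complex. Behind the structures and energies stands a neural network potential, OrbMol v2. The potential aims to copy ωB97M-V/def2-TZVPD. Each electronic energy carries a correction from a small network taught on similar steps at the potential's target DFT level.

The step carries a barrier of 21.0 kcal/mol. The blind guess of 13.0 kcal/mol for the barrier ended up 8.0 kcal/mol too low. For the overall step, the calculation gives an energy of reaction of -0.3 kcal/mol, from one end of the path to the other, with the products together as one complex. The barrier counts from a single conformer and arrangement of the partners, and a lower one may exist. The electronic energies include no zero-point energy, and a hydrogen moves in this step.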